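In `[CH:2]#[N+:8][S-:7]` a chain of three atoms ends in C2, which carries one hydrogen, and in S7, which carries none. The central nitrogen N8 bears a formal positive charge and S7 a formal negative one. In `COC[C:4]1=[CH:9]CCC1` a ring of five carbon atoms holds one double bond, C4-C9. C4 carries the methoxymethyl group and a ring methylene, and it has no hydrogen. C9 carries one hydrogen and the other ring methylene.

The two ends of the chain can add across that double bond in two orientations. On the methoxymethyl-bearing carbon at sulfur path, C2 bonds to C9 and S7 bonds to C4: `[CH:2]#[N+:8][S-:7].COC[C:4]1=[CH:9]CCC1>>COC[C@:4]12CCC[C@H:9]1[CH:2]=[N:8][S:7]2`. On the methoxymethyl-bearing carbon at carbon path, C2 bonds to C4 and S7 bonds to C9: `[CH:2]#[N+:8][S-:7].COC[C:4]1=[CH:9]CCC1>>COC[C@@:4]12CCC[C@@H:9]1[S:7][N:8]=[CH:2]2`. Each path forms two bonds and closes a second five-membered ring, fused to the first. In both products C4-C9 drops to a single bond, and the link between C2 and N8 is drawn double. C4 ends up bonded to four atoms other than hydrogen, and C9 keeps its hydrogen. The products differ in the new neighbour of C4: sulfur in one, carbon in the other.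

The forecaster reasoned that the substituents on C4 would push density toward C9. It reasoned that the highest occupied orbital of the ring would have its larger lobe on C9. The forecaster thought that the lowest unoccupied orbital of the chain would have its larger lobe on C2. Matching the large lobes would pair C2 with C9 and S7 with C4. The forecaster argued that a long, soft carbon-sulfur bond would cost less at the quaternary C4 than a short carbon-carbon bond. A carbon-carbon bond forming at C4 would press against the methoxymethyl group and the ring methylenes. The forecaster expected that the methoxymethyl-bearing carbon at sulfur path would have the lower barrier.

Barriers are counted from the separated molecules; unless something else is named they are given in electronic energy, in the gas phase, at ωB97M-V/def2-TZVP//B3LYP-D3(BJ)/def2-SVP. The blind forecast that the methoxymethyl-bearing carbon at sulfur path would have the lower barrier does not hold: the barrier in electronic energy above the separated molecules at ωB97M-V/def2-TZVP//B3LYP-D3(BJ)/def2-SVP in the gas phase on the methoxymethyl-bearing carbon at carbon path, 8.8 kcal/mol, and that on the methoxymethyl-bearing carbon at sulfur path, 8.7 kcal/mol, are about the same. Put as a single gap, the barrier in electronic energy above the separated molecules at ωB97M-V/def2-TZVP//B3LYP-D3(BJ)/def2-SVP in the gas phase of the methoxymethyl-bearing carbon at sulfur path and that of the methoxymethyl-bearing carbon at carbon path lie 0.1 kcal/mol apart, which counts as about the same. The methoxymethyl-bearing carbon at sulfur path and the methoxymethyl-bearing carbon at carbon path lie too close to name a winner.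

The transition states themselves come next. The charges are IAO charges and the bond orders are of Wiberg's kind, in the IAO basis, at B3LYP-D3(BJ)/def2-SVP. One saddle point has lengths of 2.23 Å for C2-C9 and 2.93 Å for S7-C4 at the transition state of the methoxymethyl-bearing carbon at sulfur path. The other has lengths of 2.24 Å for C2-C4 and 2.90 Å for S7-C9 at the transition state of the methoxymethyl-bearing carbon at carbon path. In each, the two distances belong to the bonds that close the new ring. On the place of these saddle points along the paths, the transition state is early in both paths.

The ends of the chain are the next question. The two paths are about the same in the charge on C2 and the charge on S7, all at the transition state. The two ring carbons of the old double bond are where the paths differ. One saddle point has a charge of -0.17 e on C9 at the transition state of the methoxymethyl-bearing carbon at sulfur path and a charge of 0.01 e on C4. The other has a charge of -0.12 e on C9 at the transition state of the methoxymethyl-bearing carbon at carbon path and a charge of -0.04 e on C4.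

The two products come next. The reaction energy in electronic energy between the separate, relaxed molecules of the two sides at ωB97M-V/def2-TZVP//B3LYP-D3(BJ)/def2-SVP in the gas phase on the methoxymethyl-bearing carbon at carbon path, -55.5 kcal/mol, and that on the methoxymethyl-bearing carbon at sulfur path, -56.2 kcal/mol, are about the same. The saddle points can also be read at the level of their own geometry optimisation. There, the barrier in electronic energy above the separated molecules at B3LYP-D3(BJ)/def2-SVP in the gas phase on the methoxymethyl-bearing carbon at carbon path, 3.7 kcal/mol, and that on the methoxymethyl-bearing carbon at sulfur path, 3.4 kcal/mol, are about the same.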